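In `COC(OC)[C-:5]([CH:1]=[CH2:7])[N+:6](C)=[CH2:2]>>COC(OC)[C:5]1=[CH:1][CH2:7][CH2:2][N:6]1C` the bond to be made is C2-C7, and the bonds that have to change their order are C5-C1, N6-C2 and C1-C7. The step drawn here, read from left to right, is a 1,5-electrocyclisation of a C-vinyl azomethine ylide.

The reactant is an open chain of five heavy atoms, C7, C1, C5, N6 and C2, with a methylene carbon at each terminus. C5 carries the formal negative charge and has three bonding partners: a dimethoxymethyl group, C1 of the vinyl group, and N6. The two methoxy groups sit on the one acetal carbon attached to C5. N6 carries the formal positive charge and bears a methyl group as well as its bonds to C5 and C2. C2 is a methylene end, double-bonded to N6. C1 bears one hydrogen and is double-bonded to C7, the other methylene end.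

The two methylene ends join, and C2-C7 forms. C1-C7 drops to a single bond, C5-C1 rises to a double bond, and N6-C2 drops to a single bond. No pair of atoms bonded in the reactant comes apart. The product is a neutral ring of five atoms, closed by the new C2-C7 bond, and both formal charges are gone. Its one carbon-carbon double bond lies between C5 and C1, so C5 now bears that double bond, N6 and the dimethoxymethyl group. N6 is a neutral tertiary amine nitrogen that keeps its methyl group.

Gas phase, electronic energies, barriers from the reactant at its lowest located minimum; the geometries come from B3LYP-D3(BJ)/def2-SVP. Between M06-2X/def2-TZVP and ωB97M-V/def2-TZVP this step's barrier moves by -1.4 kcal/mol: from 11.2 kcal/mol to 9.8 kcal/mol. The 93 steps of its class computed alike show -1.6 kcal/mol in the median for that change, eight of ten between -2.4 kcal/mol and -1.4 kcal/mol: this step lies at the upper edge of that span. For a next step of this class computed alike: add the class's median to the barrier at M06-2X/def2-TZVP and allow for 0.8 kcal/mol: in eight of ten or more of these steps the sum lay that near the barrier at ωB97M-V/def2-TZVP. On this step itself 11.2 kcal/mol with the median added gives 9.6 kcal/mol, 0.2 kcal/mol from the 9.8 kcal/mol at ωB97M-V/def2-TZVP: within that allowance; with nothing added the two barriers lie 1.4 kcal/mol apart; this step is one of the 93 steps counted.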